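I start with the drawing: `C[C@@:7]1(c2ccc([N+](=O)[O-])cc2)[CH:3]=[CH:1][O:6]1>>C/[C:7](c1ccc([N+](=O)[O-])cc1)=[CH:3]/[CH:1]=[O:6]`. C7 carries a methyl group and a phenyl ring, and that phenyl ring bears a nitro group para to C7. C7 is also bonded to O6 and to C3. C1 and C3 each carry one hydrogen, and they share the double bond. The reactant holds a four-membered ring.

I read off the bond changes now. O6-C7 breaks. O6-C1 rises to a double bond. C3-C7 rises to a double bond. C1-C3 drops to a single bond. The ring is gone on the right, and C1 is an aldehyde carbon there.

The step drawn here, read from left to right, is a four-electron ring opening of a 2H-oxete.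

Now my questions. How high is the saddle point of this one step? Does that height move when I change the kind of energy? Does it move when I change the level on the same geometries? And where does the step end?

I need a convention before any energy: the level is ωB97M-V/def2-TZVP//B3LYP-D3(BJ)/def2-SVP in the gas phase and the energies are given in electronic energy, unless something else is named; a barrier is counted from the reactant at its lowest located minimum. For the height, the calculation finds a barrier in electronic energy above the reactant at its lowest located minimum at ωB97M-V/def2-TZVP//B3LYP-D3(BJ)/def2-SVP in the gas phase that comes to 26.9 kcal/mol.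

I take the kinds of energy one at a time. Zero-point energy is my next stop, and there I write down a barrier in electronic energy with zero-point energy above the reactant at its lowest located minimum at ωB97M-V/def2-TZVP//B3LYP-D3(BJ)/def2-SVP in the gas phase that comes to 25.1 kcal/mol. For the enthalpy I have a barrier in enthalpy above the reactant at its lowest located minimum at ωB97M-V/def2-TZVP//B3LYP-D3(BJ)/def2-SVP in the gas phase that comes to 25.2 kcal/mol. Free energy comes next, with a barrier in free energy (harmonic, 1 atm) above the reactant at its lowest located minimum at ωB97M-V/def2-TZVP//B3LYP-D3(BJ)/def2-SVP in the gas phase that comes to 24.8 kcal/mol. I change the treatment of the low modes and note a barrier in free energy (low modes after Grimme, 1 atm) above the reactant at its lowest located minimum at ωB97M-V/def2-TZVP//B3LYP-D3(BJ)/def2-SVP in the gas phase that comes to 24.8 kcal/mol.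

The standard state of a free energy is the reference concentration or pressure at which each dissolved species is taken to stand. I go back to the harmonic modes, change the standard state and note a barrier in free energy (harmonic, 1 M) above the reactant at its lowest located minimum at ωB97M-V/def2-TZVP//B3LYP-D3(BJ)/def2-SVP in the gas phase that comes to 24.8 kcal/mol. With both changes in place I hold a barrier in free energy (low modes after Grimme, 1 M) above the reactant at its lowest located minimum at ωB97M-V/def2-TZVP//B3LYP-D3(BJ)/def2-SVP in the gas phase that comes to 24.8 kcal/mol.

Now I keep the geometries and change the level. The barrier in electronic energy above the reactant at its lowest located minimum in the gas phase, always with the saddle point and the minima on both sides as optimised at B3LYP-D3(BJ)/def2-SVP, comes to 22.4 kcal/mol at B3LYP-D3(BJ)/def2-SVP, 22.2 kcal/mol at B3LYP/6-31G(d), 26.6 kcal/mol at PBE0-D3(BJ)/def2-SVP and 26.9 kcal/mol at ωB97M-V/def2-TZVP. I compare two of these with the level of the geometry. Going from B3LYP-D3(BJ)/def2-SVP to B3LYP/6-31G(d)//B3LYP-D3(BJ)/def2-SVP, in electronic energy in the gas phase, moves the barrier, counted from the reactant at its lowest located minimum, by 0.2 kcal/mol, which counts as about the same. Going from B3LYP-D3(BJ)/def2-SVP to PBE0-D3(BJ)/def2-SVP//B3LYP-D3(BJ)/def2-SVP, in electronic energy in the gas phase, raises the barrier, counted from the reactant at its lowest located minimum, by 4.1 kcal/mol.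

That leaves the end of the step. The step shows a reaction energy in electronic energy between the minima at the two ends of the path at B3LYP-D3(BJ)/def2-SVP in the gas phase that comes to -25.7 kcal/mol. It also has a reaction energy in electronic energy between the minima at the two ends of the path at ωB97M-V/def2-TZVP//B3LYP-D3(BJ)/def2-SVP in the gas phase that comes to -20.7 kcal/mol.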